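The groups at the reacting atoms can be read directly from the step as drawn, `FC(F)(F)O[CH2:1][C:4]([CH:6]=[N+:5]=[N-:2])=[O:7]>>[N:2]#[N:5].FC(F)(F)O[CH2:1][CH:6]=[C:4]=[O:7]`.

The step drawn here, read from left to right, is a Wolff rearrangement.

On the left stands a single molecule, the diazo ketone `FC(F)(F)O[CH2:1][C:4]([CH:6]=[N+:5]=[N-:2])=[O:7]`. Its methylene carbon C1 bears a trifluoromethoxy group and is bonded to the carbonyl carbon C4, whose oxygen is O7. C4 is also bonded to C6, a carbon with one hydrogen that forms the carbon end of the diazo unit. In that unit C6 is doubly bonded to N5, which carries a formal positive charge, and N5 is doubly bonded to N2, which carries a formal negative charge.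

On the right stand two molecules: dinitrogen, `[N:2]#[N:5]`, and the ketene `FC(F)(F)O[CH2:1][CH:6]=[C:4]=[O:7]`. C1-C6 is the new bond on the product side, and C1-C4 is gone. C6-N5 breaks as well, and N5 and N2 make up a separate molecule. N5-N2, drawn double in the reactant, is drawn triple in dinitrogen, where neither nitrogen carries a formal charge. C4-C6 rises to a double bond. The chain of these three carbons runs C1, C4, C6 in the reactant and C1, C6, C4 in the ketene, where C4 is the central carbon of the cumulated unit, doubly bonded to both C6 and O7.

Throughout this class one molecule becomes two; a reaction energy here is the product side's energy less the reactant side's, taken between the separate, relaxed molecules of the two sides; a single level serves throughout, B3LYP-D3(BJ)/def2-SVP in the gas phase, for geometries and harmonic frequencies too; free energies are for ideal gases at 298.15 K, each species at 1 atm. For this step the calculation gives a reaction energy of -23.4 kcal/mol in electronic energy and of -35.9 kcal/mol in free energy: its correction is -12.5 kcal/mol. One molecule ends as two, so vibration has turned into free motion: the entropy term alone comes to -10.8 kcal/mol; the rest of the correction, -1.7 kcal/mol, is zero-point energy and thermal enthalpy. Taking every class together, over 8,144 computed steps in which one molecule becomes two, none larger than 24 non-hydrogen atoms, the middle one of the corrections is -15.1 kcal/mol; four in five stay between -17.1 kcal/mol and -13.3 kcal/mol; for a step whose class is not counted, that gives: electronic reaction energy less 15.1 kcal/mol, margin 2.0 kcal/mol. The margin is too narrow for some kinds of splitting, though, which take off about 18 kcal/mol. Within the class, over 110 counted steps, the correction has its median at -12.7 kcal/mol; -13.3 kcal/mol to -12.1 kcal/mol holds four of five; this step lies inside that range. Knowing the class sharpens the estimate: take 12.7 kcal/mol off the electronic reaction energy of a further step to reach the one in free energy, margin 0.6 kcal/mol (how far that range reaches from its median); a margin here is on the correction alone, not on the reaction energy's own accuracy. On this step, by the count of molecules alone, -23.4 kcal/mol less 15.1 kcal/mol gives -38.5 kcal/mol, 2.6 kcal/mol from the computed -35.9 kcal/mol: outside the count's margin of 2.0 kcal/mol. The class's rule yields -23.4 kcal/mol less 12.7 kcal/mol, that is -36.1 kcal/mol, and leaves 0.2 kcal/mol to the computed -35.9 kcal/mol: inside the class's margin of 0.6 kcal/mol; the nearer estimate is the class's. B3LYP-D3(BJ)/def2-SVP puts this step's electronic reaction energy too high: on the same geometries ωB97M-V/def2-TZVP gives -34.6 kcal/mol.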